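Here is the step I am puzzling over: `[OH:5][C@@H](C1[C@H](O)OC(=O)C=1)C[C@]1(CCC=C2[C@@H]1CC[C@@H](C)[C@@]2(CCC(C)=C)C)C.c1[n+:9]([C:4](=O)C)ccn1C.CC(C([O-:1])=O)C>>C[C@@]1(CCC(C)=C)C2=CCC[C@@]([C@H]2CC[C@H]1C)(C[C@H](C1[C@H](O)OC(=O)C=1)[O:5][C:4](C)=O)C.CC(C(=O)[OH:1])C.[n:9]1ccn(c1)C`. How high is its barrier, and where does H5 sit at the saddle point?

The forecaster reasoned that the acetyl methylimidazolium should be a very strong electrophile with an excellent neutral leaving group. The forecaster saw the drawings, the bonds that change, the method and what was asked, and no number. It expected the loss of charge between the two ions to give a strong driving force. Against this, the reactants were expected to lie in the gas phase as a tightly bound ion pair. The forecaster reasoned that this attraction would have to be partly disrupted to bring O5 onto C4, and that this would raise the barrier. The neighbouring butenolide was expected to reduce the nucleophilicity of the alcohol slightly. From these opposing effects the forecaster inferred one figure for the barrier.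

Then the forecaster turned to the proton. It reasoned that a carboxylic acid should be far more acidic than an alcohol in the gas phase, and mistakenly took this to mean that the carboxylate would be the better home for H5, when in fact it makes the carboxylate a weaker base than the alkoxide. It also reasoned that the hydroxyl proton should become more acidic once O5 began bonding to the cationic acyl carbon. H5 was expected to sit nearer O1 than O5 in the transition structure. The forecaster pictured O5-H5 clearly stretched and H5-O1 nearly formed but longer than a normal hydroxyl bond.

Now let us turn to the calculation. What happens here is an acyl transfer from an acyl imidazolium ion to an alcohol, with a carboxylate taking the proton. OrbMol v2 (a neural network potential) yielded coordinates and energies. The potential aims to copy ωB97M-V with def2-TZVPD. Electronic energies were corrected by a small network taught on similar steps at the potential's target DFT level. Throughout, the measure is gas-phase electronic energy, from the reactant-side minimum; at the reactant end the molecules form one complex.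

Take the reactant side to begin with. The alcohol of the substrate has O5-H5 measuring 0.99 Å at the reactant end, and the acetyl group sits on the ring with C4-N9 measuring 1.46 Å in the path's first minimum.

How high is the step? The calculation places a 13.7 kcal/mol barrier on it. The blind guess of 16.0 kcal/mol for the barrier lay 2.3 kcal/mol too high. Across the whole step there is a -6.5 kcal/mol reaction energy, from one end of the path to the other, the products lying together as one complex. Only one starting conformer and arrangement of the partners was followed.

Next, look at the acetyl carbon in the saddle point. Its structure has an O5-C4 separation of 1.86 Å at the saddle and C4-N9 at 1.52 Å in the transition state. GFN2-xTB gave the bond orders, of Wiberg's kind. For those two bonds the computed values are a bond order of 0.41 for O5-C4 in the transition structure and a bond order of 0.81 for C4-N9. The acetylated product has O5-C4 measuring 1.37 Å in the path's last minimum.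

That brings us to your question about H5. On the side of the isobutyrate, the computed structure shows an H5-O1 length of 1.11 Å at the transition state. The forecast of 1.14 Å for H5-O1 ended up 0.03 Å too long. This contact carries a bond order of 0.57 for H5-O1, and the acid among the products has H5-O1 measuring 0.98 Å at the path's product end. On the side of the alcohol, the saddle point shows a bond order of 0.26 for O5-H5 in the transition state and O5-H5 at 1.33 Å in the transition structure. The guess of 1.28 Å for O5-H5 came out 0.05 Å too short. Electronic energies hold no zero-point energy, and a hydrogen moves in this step. A hydrogen bond that is not drawn joins a hydroxyl hydrogen that stays on its atom to an oxygen (two bonds from O1) at all three points. At the end of this path the imidazole has left the carbon; a shallow tetrahedral adduct on the way is not ruled out at the reference level.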